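The forecaster could see the drawing of the step and the bonds that change, and no number of the calculation. The step as drawn is `FC(F)(F)/[C:9]([CH:3]=[CH2:6])=[CH:4]\CCC/[CH:5]=[CH:8]/C(F)(F)F>>FC(F)(F)[C:9]1=[CH:3][CH2:6][C@H:8](C(F)(F)F)[C@H:5]2CCC[C@H:4]12`. The step drawn here, read from left to right, is an intramolecular Diels-Alder reaction.

In the reactant, C6, C3, C9 and C4 make up a chain of four carbons with two double bonds, C6-C3 and C9-C4, and a trifluoromethyl group stands on C9. C8-C5 is a third double bond, and it bears a second trifluoromethyl group on C8. Three methylene groups link C4 to C5. Two bonds form, C6-C8 and C4-C5. C3-C9 rises to a double bond, while C6-C3, C9-C4 and C8-C5 each drop to a single bond. The product is drawn with a five-membered ring fused to a six-membered ring, and the six-membered ring carries both trifluoromethyl groups.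

The forecaster reasoned that the trifluoromethyl group on C8 would make that alkene a good partner and would lower the barrier. It reasoned that the group on C9 would work slightly against this by draining the four-carbon chain. The forecaster thought the short tether would cost little in folding but would carry some penalty in the trans arrangement. It concluded that the net help to the barrier would be small.

The forecaster expected the tether to hold C4 and C5 close, so it expected C4-C5 to be the shorter of the new bonds. It reasoned that the trifluoromethyl group on C8 would make the approach to C6 harder, and it expected C6-C8 to be the longer one. It judged that both new bonds would still be long at the transition state, but that the four-carbon chain would already be partly pyramidalized. It concluded that the transition state should be central, roughly midway between reactant and product.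

Now to the calculation. Energies are given in enthalpy at ωB97M-V/def2-TZVP//B3LYP-D3(BJ)/def2-SVP in the gas phase, unless something else is named, and a barrier is counted from the minimum at the reactant end of the path. For the height of the climb, the barrier in enthalpy above the minimum at the reactant end of the path in the gas phase, always with the saddle point and the minima on both sides as optimised at B3LYP-D3(BJ)/def2-SVP, comes to 16.5 kcal/mol at B3LYP-D3(BJ)/def2-SVP, 19.0 kcal/mol at B3LYP-D3(BJ)/def2-TZVP, 18.1 kcal/mol at M06-2X/6-31G(d), 21.5 kcal/mol at ωB97X-D/6-311+G(d,p) and 20.5 kcal/mol at ωB97M-V/def2-TZVP. The blind forecast of 22.0 kcal/mol for the barrier in enthalpy above the minimum at the reactant end of the path at ωB97M-V/def2-TZVP//B3LYP-D3(BJ)/def2-SVP in the gas phase was 1.5 kcal/mol too high, which counts as a hit.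

Two continuum solvents come next. Going from the gas phase to the SMD (solvation model based on density) continuum model of toluene at B3LYP-D3(BJ)/def2-SVP, in electronic energy, moves the barrier, counted from the reactant at its lowest located minimum, by 0.3 kcal/mol, which counts as about the same, and going from the gas phase to the SMD (solvation model based on density) continuum model of acetonitrile at B3LYP-D3(BJ)/def2-SVP, in electronic energy, moves the barrier, counted from the reactant at its lowest located minimum, by 0.4 kcal/mol, which counts as about the same. From start to finish the step has a reaction energy in enthalpy between the minima at the two ends of the path at ωB97M-V/def2-TZVP//B3LYP-D3(BJ)/def2-SVP in the gas phase that comes to -42.4 kcal/mol.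

The saddle point itself has a single imaginary frequency of 423i cm-1, and along the path the bonds change in one stage. Of the two new bonds, the optimised structure has C6-C8 at 2.32 Å at the transition state. The forecast of 2.40 Å for C6-C8 was 0.08 Å too long, which counts as a hit. The bond that closes the five-membered ring comes with C4-C5 at 2.21 Å. The forecast of 2.15 Å for C4-C5 was 0.06 Å too short, which counts as a hit. Side by side, C4-C5 at the transition state, 2.21 Å, is shorter than C6-C8, 2.32 Å. For scale, the product has C6-C8 at 1.54 Å at the product end of the path and C4-C5 at 1.53 Å.

Lengths give one view of the saddle point, and electron sharing gives another. Bond orders are Wiberg bond orders in the IAO basis and charges are IAO charges, at B3LYP-D3(BJ)/def2-SVP. The forming bonds carry a C6-C8 bond order of 0.32 at the transition state and a C4-C5 bond order of 0.34. In the old double bonds the calculation has a C6-C3 bond order of 1.54, a C9-C4 bond order of 1.45 and a C8-C5 bond order of 1.50. The middle link of the four-carbon chain has a C3-C9 bond order of 1.33.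

How far have the new bonds come? C6-C8 has covered 33% of the way to its product bond order, and C4-C5 has covered 35% of the way to its product bond order. On average the two forming bonds stand at 34% of their change in bond order, with a synchronicity of 0.97 at the transition state. As for its place along the path, the blind forecast that the transition state would be central does not hold: the transition state is early.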